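Two bonds have to be made in `Cl[C:6]#[N+:3][O-:2].CCS(=O)(=O)[C:4]#[N:9]>>CCS(=O)(=O)[c:4]1[o:2][n:3][c:6](Cl)[n:9]1`: C6-N9 and O2-C4. No bond breaks as drawn. As drawn, from left to right, this step is a 1,3-dipolar cycloaddition of a nitrile oxide to a nitrile. Partner A is `[O-:2][N+:3]#[C:6]Cl`, which bears O2, N3 and C6, and partner B is `CCS(=O)(=O)[C:4]#[N:9]`, which bears C4 and N9. A chlorine atom stands on C6 and an ethylsulfonyl group stands on C4, so each new bond has one end at a substituted carbon. The reactants carry the triple bonds C6-N3 and N9-C4, and in the product both lie in a five-membered ring of O2, N3, C6, N9 and C4. That leaves several matters open. How far have the two new bonds come at the transition state? Which partner gives electrons to the other? What does the step cost, and where does it end?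

The optimised saddle point has lengths of 2.11 Å for C6-N9 and 2.24 Å for O2-C4 at the transition state. The ring of the product shows a C6-N9 distance of 1.37 Å at the product end of the path and an O2-C4 distance of 1.34 Å. Distances leave the progress of each bond open, and bond orders come next. By bond order is meant the Wiberg bond order in the IAO basis, by charge the IAO charge, at B3LYP-D3(BJ)/def2-SVP. On this measure, C6-N9 stands at 22% of its change in bond order at the transition state, and O2-C4 stands at 18% of its change in bond order. Are the two new bonds in balance? At the transition state, C6-N9 and O2-C4 are about equally far along, with a synchronicity of 0.90 at the transition state. The bonds already present in the partners show an N3-O2 bond order of 1.35 at the transition state, a C6-N3 bond order of 2.09 and an N9-C4 bond order of 2.64. Where does this point lie between reactants and product? The transition state is early, and along the path the bonds change in one stage.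

Next comes the flow of charge: which partner gives, and which receives? Partner A has given up 0.04 e of charge at the transition state, and partner B has taken up 0.04 e of charge at the transition state. Energies enter from here on. In what remains, unless something else is named, an energy here is a free energy (harmonic, 1 M) at ωB97M-V/def2-TZVP on geometries from B3LYP-D3(BJ)/def2-SVP in the gas phase, and a barrier is counted from the separated molecules. The frontier orbitals of the two partners offer two pairings, and the gap from the HOMO of partner A to the LUMO of partner B at B3LYP-D3(BJ)/def2-SVP, 6.0 eV, is smaller than the gap from the HOMO of partner B to the LUMO of partner A at B3LYP-D3(BJ)/def2-SVP, 8.5 eV. What does it cost to bend each partner into its shape at the transition state? The electronic distortion energy of partner A at B3LYP-D3(BJ)/def2-SVP in the gas phase, 15.9 kcal/mol, is larger than that of partner B, 3.0 kcal/mol. And the contact between the bent partners? The 15.9 kcal/mol of electronic energy to distort partner A, the 3.0 kcal/mol of electronic energy to distort partner B and the electronic interaction energy of -16.5 kcal/mol between them add up to the barrier of 2.4 kcal/mol in electronic energy above the separated molecules at B3LYP-D3(BJ)/def2-SVP in the gas phase. How high is the climb in free energy? The calculation gives a barrier of 19.5 kcal/mol in free energy (harmonic, 1 M) above the separated molecules at ωB97M-V/def2-TZVP//B3LYP-D3(BJ)/def2-SVP in the gas phase. Where does the step end? It ends with a reaction energy of -53.6 kcal/mol in free energy (harmonic, 1 M) between the separate, relaxed molecules of the two sides at ωB97M-V/def2-TZVP//B3LYP-D3(BJ)/def2-SVP in the gas phase.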